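On seeing `[CH3:6][OH:5].N#CC[N:2]=[CH2:4]>>[CH2:6]=[O:5].N#CC[NH:2][CH3:4]`, the forecaster pictured one cyclic movement of two hydrogens. The step drawn here, read from left to right, is an uncatalysed transfer of two hydrogens from an alcohol to an imine. Partner A is `[CH3:6][OH:5]`, which bears H6, O5, C6 and H5, and partner B is `[CH2:4]=[N:2]CC#N`, which bears N2 and C4.

The drawn structures fix the bookkeeping. In partner A, C6 bears H6 and is bonded to O5, which bears H5. In partner B, N2 is joined to C4 by a double bond, and N2 also carries a carbon that bears the cyano group. H6-C6 and O5-H5 break, while H6-C4 and H5-N2 form. C6-O5 rises to a double bond and C4-N2 drops to a single bond.

The forecaster reasoned that H6 would travel as a hydride-like particle and that H5 would travel as a proton. It expected the transfer to be difficult because the hydride has to leave a saturated carbon. It also reasoned that the new carbon-oxygen pi bond would only be building as the hydride departed. The cyano-bearing group should make C4 more willing to accept H6, and it should make N2 less basic toward H5. The forecaster judged that these two effects would largely cancel. The forecaster guessed a firm value for the barrier on this reasoning.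

The forecaster argued that the bonds lost from partner A would be roughly repaid by the new bonds to hydrogen and by a strong carbonyl pi bond in place of a weaker imine pi bond. It concluded that the step should be close to balanced in energy, and that the transition state should be central. The forecaster reasoned that oxygen would be handing its proton to a nitrogen made basic by the incoming hydride. It judged that the proton transfer should be somewhat more advanced than the hydride transfer. The forecaster guessed a length for H6-C4 and a length for H5-N2 at the transition state.

What does the transfer cost? For the energies of this step, barriers are counted from the separated molecules; unless something else is named they are given in electronic energy, in the gas phase, at ωB97M-V/def2-TZVP//B3LYP-D3(BJ)/def2-SVP. The climb comes out as a barrier of 30.2 kcal/mol in electronic energy above the separated molecules at ωB97M-V/def2-TZVP//B3LYP-D3(BJ)/def2-SVP in the gas phase. The blind forecast of 33.0 kcal/mol for the barrier in electronic energy above the separated molecules at ωB97M-V/def2-TZVP//B3LYP-D3(BJ)/def2-SVP in the gas phase was 2.8 kcal/mol too high.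

The next question concerns the structure at the saddle point. For this part of the account, by bond order is meant the Wiberg bond order in the IAO basis, by charge the IAO charge, at B3LYP-D3(BJ)/def2-SVP. The saddle point has a single imaginary frequency of 1380i cm-1. Within that mode, O5-H5 makes up 35% of the stretching of the four forming and breaking bonds in the imaginary mode, and H5-N2 makes up 26% of the stretching of the four forming and breaking bonds in the imaginary mode.

Consider the journey of H6 from C6 to C4. The optimised structure has H6-C4 at 1.48 Å at the transition state. The forecast of 1.40 Å for H6-C4 was 0.08 Å too short, which counts as a hit. On the side that H6 is leaving, the same structure has H6-C6 at 1.29 Å, against H6-C6 at 1.11 Å at the reactant end of the path.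

The other hydrogen, H5, moves from O5 to N2. Here the computed geometry has H5-N2 at 1.19 Å at the transition state. The forecast of 1.30 Å for H5-N2 was 0.11 Å too long. On the side that H5 is leaving, the geometry has O5-H5 at 1.28 Å, against O5-H5 at 0.98 Å at the reactant end of the path.

Bond orders give a second view of the same four contacts. Of the two forming bonds, the bond order of H6-C4 at the transition state, 0.37, is smaller than that of H5-N2, 0.53. Of the two breaking bonds, the bond order of O5-H5 at the transition state, 0.36, is smaller than that of H6-C6, 0.57. The two bonds between heavy atoms show a bond order of 1.30 for C6-O5 at the transition state and a bond order of 1.41 for C4-N2.

How much charge passes between the molecules? Among the frontier orbitals, the gap from the HOMO of partner A to the LUMO of partner B at B3LYP-D3(BJ)/def2-SVP, 6.3 eV, is smaller than the gap from the HOMO of partner B to the LUMO of partner A at B3LYP-D3(BJ)/def2-SVP, 9.1 eV. At the saddle point, partner A has given up 0.06 e of charge at the transition state, and partner B has taken up 0.06 e of charge at the transition state.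

How far has each bond come on its way from one side of the reaction to the other? For the hydrogen moving between the carbons, H6-C4 stands at 39% of its change in bond order at the transition state, and H6-C6 stands at 41% of its change in bond order. For the hydrogen moving between oxygen and nitrogen, H5-N2 stands at 56% of its change in bond order, and O5-H5 stands at 57% of its change in bond order. On average the four forming and breaking bonds stand at 48% of their change in bond order, with a synchronicity of 0.89 at the transition state. The blind forecast that the transition state would be central holds: the saddle point is central.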